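What barrier and what transition state belong to this step: `C1[C@H]2[C@H]([C@H](NCc3sc[c:9]([CH:4]=[CH2:8])c3)C[C@@H]1C2(C)C)C.F[C:7](F)F>>[C:7](F)([CH2:8][CH:4][c:9]1cc(CN[C@H]2[C@@H]([C@H]3C(C)([C@H](C3)C2)C)C)sc1)(F)F`?

The forecaster could see the structures and the bonds that change, and it could see no number of the calculation. In kind, the step is an addition of a carbon radical at the methylene end of a vinyl arene. The substrate holds a five-membered ring with one sulfur atom. A vinyl group is bonded to that ring at C9. C4 is the vinyl carbon bonded to C9, and C8 is the methylene end. The ring also bears a methylene group that links it to the amine nitrogen and the bicyclic carbon skeleton. C7 is the carbon of the trifluoromethyl radical, with its three fluorine atoms. The one new bond drawn is C8-C7, and in the product C4 carries the unpaired electron.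

The forecaster reasoned that charge transfer from the alkene to the strongly electrophilic radical should stabilise the transition state. It expected a very exothermic step, because a carbon-carbon sigma bond should form at the cost of a pi bond. The forecaster concluded that both points should give a very early transition state with little intrinsic barrier. It assumed that the barrier would count from the loosely bound partners, so the loss of translational entropy should already be included in that starting point. It reasoned that the free energy barrier should stand slightly above the electronic one, since some weak binding would be given up and the soft modes would tighten. The forecaster expected C8-C7 to remain long at the saddle point, since an early transition state should keep the forming bond distant from its final length.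

Counting starts at the partners' complex, in gas-phase free energy (298 K and 1 atm, low modes treated after Grimme). OrbMol v2 (a neural network potential) yielded both geometries and energies.

This step has a barrier that comes to 2.6 kcal/mol. The blind guess of 3.5 kcal/mol for the barrier was 0.9 kcal/mol too high. The same step carries a -40.5 kcal/mol reaction energy between the two end minima. The barrier counts from one arrangement and conformer of the partners, and a lower one may exist.

Next come the bonds around the vinyl group. On the reactant side the calculation shows C8-C4 at 1.33 Å at the reactant end and C4-C9 measuring 1.47 Å at the start of the path. The product shows C8-C4 measuring 1.49 Å at the product end, C4-C9 measuring 1.40 Å at the path's product end and C8-C7 measuring 1.51 Å at the product end. The saddle point shows C8-C4 measuring 1.34 Å in the transition structure and C4-C9 measuring 1.46 Å at the saddle point. Between the two partners the computed structure has C8-C7 measuring 2.55 Å at the transition state. The guess of 2.40 Å for C8-C7 proved 0.15 Å too short. The potential was built to copy ωB97M-V in def2-TZVPD.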